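Structures as drawn: `c12c[nH]c3c[c:7]c(OC[CH:5]=[CH2:1])c(c32)[C@@H](C[C@@H]2C(=CO[C@@H](O[C@H]3[C@@H]([C@@H](O)[C@H](O)[C@H](O3)CO)O)[C@@H]2C=C)C(OC)=O)N(CC1)C>>[C@@H]1(C[C@@H]2C(=CO[C@@H](O[C@@H]3O[C@H](CO)[C@@H](O)[C@@H]([C@H]3O)O)[C@@H]2C=C)C(OC)=O)c2c3[c:7](cc4[nH]cc(c42)CCN1C)[CH2:1][CH:5]CO3`. On the left, C7 is a carbon of the benzene ring of the indole and carries the radical. One neighbour of C7 bears the allyl ether oxygen, and the other bears only a hydrogen. In the allyl group, C5 is the inner alkene carbon, joined to the methylene on oxygen, and C1 is the terminal methylene. The vinyl group and the ester group lie several bonds from C7, and both are drawn unchanged on the right.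

One bond forms, C1-C7, and C1-C5 drops to a single bond. On the right the radical sits on C5. The change drawn is a closure of a six-membered ring by an aryl radical onto an allyl group.

How far apart are C1 and C7 at the transition state? How much has the alkene bond stretched there? How high does the barrier lie, and where does the step finish?

For the alkene, the calculation yields a C1-C5 separation of 1.32 Å at the reactant end of the path. The new bond and the alkene bond then stand at a C1-C7 distance of 2.32 Å in the transition state and a C1-C5 distance of 1.35 Å in the transition structure. The closed ring has C1-C7 measuring 1.51 Å at the product end and a C1-C5 distance of 1.49 Å at the product end.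

Now the energies: the zero is the reactant-side minimum, with gas-phase electronic energy. Both geometries and energies were taken from OrbMol v2 (a neural network potential). The closure faces a barrier of 5.3 kcal/mol. The step comes out with a reaction energy of -39.9 kcal/mol, from start to end of the path. One starting conformer lies behind the barrier. The potential approximates ωB97M-V in def2-TZVPD.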